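Nothing is taken on trust here; each claim waits for its number.

Begin at the reactant end, with every bond as drawn. The reactant is `C[C:9](=O)[CH:6](C)[C:4](N)=[O:2]`. C6 is the carbon in the middle: it carries a methyl group, the acetyl carbon C9 and the amide carbon C4. C4 in turn holds an amino group and the oxygen O2, drawn with a double bond. The product is `C[C:9](=O)[O:2]/[C:4](N)=[CH:6]/C`. There the acetyl carbon C9 sits on O2, and C6 has kept only its methyl group, its hydrogen and C4.

What has to happen can be read from the two drawings. C9-O2 forms. C9-C6 breaks. C4-C6 rises to a double bond, and C4-O2 drops to a single bond. The atoms C9, C6, C4 and O2 make up a ring of four in the transition state, so the acetyl group moves across the amide unit from carbon to oxygen.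

That leaves several things unknown. Does the path run in a single sweep or with a rest on the way? Where on it does the transition state lie? How high is it? And how do the atoms stand once the top has been passed?

To speak of bonds in numbers a convention is needed: charges are IAO charges and bond orders are Wiberg bond orders in the IAO basis. For the energies likewise, the level is B3LYP-D3(BJ)/def2-SVP in the gas phase and the energies are given in electronic energy, unless something else is named; a barrier is counted from the minimum at the reactant end of the path.

On the shape of the path, the calculation finds that the path has a single stage. As for the top, the transition state lies at 38% of the stretch of the path in which the bonds change. Judged by how far the bond changes have come, the transition state is central.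

What of the two bonds at C9, each taken for itself? According to the calculation, C9-C6 reaches half of its change at 32% of the stretch of the path in which the bonds change. In the same way, C9-O2 reaches half of its change at 39% of that stretch.

How high is the top? The calculation gives a barrier of 52.9 kcal/mol in electronic energy above the minimum at the reactant end of the path at B3LYP-D3(BJ)/def2-SVP in the gas phase. A sceptic asks whether a second method tells something else on the same geometry; it gives a barrier of 54.6 kcal/mol in electronic energy above the minimum at the reactant end of the path at ωB97M-V/def2-TZVP//B3LYP-D3(BJ)/def2-SVP in the gas phase.

Now move beyond the top and look at C9 again. What holds it there, the carbon it came from or the oxygen it is going to? The calculation finds that at 51% of the stretch of the path in which the bonds change the electronic energy at B3LYP-D3(BJ)/def2-SVP in the gas phase is 45.6 kcal/mol above the minimum at the reactant end of the path, with C9-O2 at 1.51 Å (bond order 0.78), C9-C6 at 2.36 Å (0.11).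

The remaining thing to look at is the end of the stretch. What is the distance between C9 and C6 there, what is the order of the bond to O2, and where does the energy stand against the starting minimum? The calculation finds that at 99% of that stretch the energy is 27.9 kcal/mol, with C9-O2 at 1.39 Å (bond order 0.95), C9-C6 at 2.78 Å (0.01).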